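`CN1[CH2:3][C:6](OC(F)(F)F)=[C:1](C)[CH2:7]1`

One bond has to be made and two have to be broken: H3-H7 forms, H3-C3 breaks and C7-H7 breaks. The reaction that carries them is `CN1[CH2:3][C:6](OC(F)(F)F)=[C:1](C)[CH2:7]1>>Cn1[cH:3][c:6](OC(F)(F)F)[c:1](C)[cH:7]1.[H][H]`. As drawn, from left to right, this step is a loss of dihydrogen from a five-membered ring (a 1,4-elimination across the ring).

Reading this the way I read any scheme, I start with the starting material, `C[C:1]1=[C:6](OC(F)(F)F)[CH2:3]N(C)[CH2:7]1`. Its ring has five atoms: the nitrogen, C3, C6, C1 and C7. The nitrogen carries a methyl group and is bonded to C3 and C7, the two methylene carbons of the ring. C6 and C1 are the alkene carbons, joined to each other by the one double bond of the ring. C6 carries a trifluoromethoxy group, attached through its oxygen, and is bonded to C3. C1 carries a methyl group and is bonded to C7. H3 sits on C3 and H7 sits on C7. Each of these two carbons also has a second hydrogen with no label, and that hydrogen stays put.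

On the other side of the arrow stand two molecules. One is the pyrrole `C[c:1]1[cH:7]n(C)[cH:3][c:6]1OC(F)(F)F`, and the other is dihydrogen, `[H][H]`. A neutral molecule goes in and two neutral molecules come out. The ring keeps its five atoms, and the substituents stay on the atoms that held them: the methyl group on nitrogen, the trifluoromethoxy group on C6 and the methyl group on C1.

Now the bookkeeping. H3-C3 breaks and C7-H7 breaks, which makes two bonds broken, and H3-H7 forms, which makes one bond formed. The two hydrogens leave from the carbons on either side of the nitrogen, and they leave as one molecule. The ring's bonding is then rewritten. In the drawing with alternating double bonds, C3-C6 gains double-bond character, C1-C7 gains double-bond character, and C6-C1 drops to a single bond.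

The two ends of the elimination carry different neighbours. C3 is bonded to the nitrogen and to C6, the carbon with the trifluoromethoxy group. C7 is bonded to the nitrogen and to C1, the carbon with the methyl group.

A bond's progress is the share made of its change in Wiberg bond order from end to end of the path; the energies, electronic, in the gas phase, at B3LYP-D3(BJ)/def2-SVP, count from the minimum at the reactant end of the path. This step's barrier is 47.6 kcal/mol and its reaction energy +6.0 kcal/mol. At the saddle point H3-H7 measures 1.11 Å (bond order 0.41), H3-C3 measures 1.51 Å (bond order 0.47) and C7-H7 measures 1.51 Å (bond order 0.47). At the saddle point the three forming and breaking bonds have come 46% of their way on the mean; its class, 189 steps computed alike, has a median of 47%, with eight of ten from 45% to 55%: this step lies at the lower edge of that span, within a point of its end. These steps split at their median reaction energy, +10.5 kcal/mol: the less uphill half has its saddle points at a median of 45%, the other half at 48%: in this class the bonds have come less far at the saddle points of the less uphill steps; this step is of the less uphill half. Beside two other classes computed alike, from the most downhill on, each with its median reaction energy and the median of how far the bonds have come at its saddle points: a 1,3-dipolar cycloaddition of an azide to an alkyne, 204 steps: -66.6 kcal/mol, 22%; a 1,3-dipolar cycloaddition of a nitrone to an imine, 72 steps: -11.8 kcal/mol, 44%; this step's class, 189 steps: +10.5 kcal/mol, 47%. A next step of this step's class has 8 points to allow for around the class's median: eight of ten or more of its steps keep within that; less far the less uphill that next step is.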